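The cyclopropyl member: `[CH:6]#[N+:9][CH2-:4].C[C:1](C1CC1)=[CH2:2]>>C[C@@:1]1(C2CC2)[CH2:4][N:9]=[CH:6][CH2:2]1`. The formyl member: `[CH:6]#[N+:9][CH2-:4].C[C:1](C=O)=[CH2:2]>>C[C@:1]1(C=O)[CH2:4][N:9]=[CH:6][CH2:2]1`. Each of the two reactions drawn here, read from left to right, is a 1,3-dipolar cycloaddition of a nitrile ylide to an alkene.

The single change between the two structures is the group on C1 of the alkene: a cyclopropyl group in the cyclopropyl member, a formyl group in the formyl member. The nitrile ylide is the same molecule in both reactions, a three-atom chain of C6, N9 and C4, with the formal positive charge on N9, the formal negative charge on C4 and a hydrogen on C6. Each alkene has a methylene end, C2, and an inner carbon, C1, which also carries a methyl group. In both reactions two bonds form, C6-C2 and C4-C1, and C2-C1 drops to a single bond while C6-N9 drops to a double bond; no bond breaks as drawn. The changed group sits directly on C1, an atom that gains a bond. Each product is a five-membered ring of C1, C4, N9, C6 and C2 with a carbon-nitrogen double bond in the ring, and C1 bears the methyl group and the cyclopropyl or formyl group.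

Two barriers that lie 1.0 kcal/mol or less apart count as too close to call; the barriers are told in electronic energy, in the gas phase; for either member a barrier is the height above the separated molecules; the geometries come from B3LYP-D3(BJ)/def2-SVP for both levels. At M06-2X/def2-TZVP the barrier is 10.7 kcal/mol for the cyclopropyl member and 2.4 kcal/mol for the formyl member: the two lie 8.3 kcal/mol apart, and the formyl member has the lower barrier. The cyclopropyl member comes to a barrier of 10.5 kcal/mol at ωB97M-V/def2-TZVP, the formyl member to one of 2.7 kcal/mol, a gap of 7.8 kcal/mol with the formyl member as the lower. Set against M06-2X/def2-TZVP, ωB97M-V/def2-TZVP moves the cyclopropyl member's barrier by -0.2 kcal/mol and the formyl member's by +0.3 kcal/mol: the gap (the formyl member's barrier less the cyclopropyl member's) goes from -8.3 kcal/mol to -7.8 kcal/mol and so moves by 0.5 kcal/mol. For the 72 pairs counted in this class, which 93 reactions make up, a barrier's move has a median size of 0.3 kcal/mol, a gap's move one of 0.2 kcal/mol, and eight of ten gaps move by no more than 0.4 kcal/mol; the order that is called at M06-2X/def2-TZVP, in 62 pairs, stands at ωB97M-V/def2-TZVP in 59, is turned round in none and is too close to call in 3; the count holds this pair too. Turning to a further pair of the class, take the gap at M06-2X/def2-TZVP as the estimate of the gap at ωB97M-V/def2-TZVP, usually to within 0.4 kcal/mol; against a gap's 0.2 kcal/mol, a barrier's own median move is 0.3 kcal/mol: more, but not twice as much; what is counted is how the change of level carries through a pair, not the error of either level. Worked on this pair: a move of 0.5 kcal/mol, beyond the 0.4 kcal/mol that eight of ten keep; the pair's order holds: the formyl member has the lower barrier at M06-2X/def2-TZVP and at ωB97M-V/def2-TZVP.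

How often such an estimate holds was counted on some computed cases of the class; for further cases it may hold less often.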